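A methoxy group and an ortho-chlorophenyl ring flank the two reacting carbons in `C[O:3][C:6][CH2:2]c1ccccc1Cl>>C[O:3]/[CH:6]=[CH:2]\c1ccccc1Cl`. As drawn, from left to right, this step is a 1,2-shift of hydrogen in a singlet carbene.

In the reactant, `C[O:3][C:6][CH2:2]c1ccccc1Cl`, C6 is the carbene carbon: it has two neighbours, O3 and C2, and bears no hydrogen. O3 links C6 to the methyl group of the methoxy unit. C2 is a methylene carbon with four neighbours: C6, the named hydrogen H2, a second hydrogen without a label, and a carbon of the benzene ring. Chlorine stands on the ring carbon next to the one bonded to C2, and the ring bears no other substituent. Chlorine is therefore attached to neither reacting carbon, and O3 is the sole heteroatom bonded to one of them. The reactant is neutral, with no formal charge on any atom as drawn.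

Three of the listed bonds change as drawn. H2-C2 breaks, H2-C6 forms in the same step, and C2-C6 rises to a double bond. O3-C6 is drawn as a single bond on both sides. The methyl group, the benzene ring and its chlorine are drawn the same in both structures, and reactant and product are isomers. The product, `C[O:3]/[CH:6]=[CH:2]\c1ccccc1Cl`, is a neutral vinyl ether with a new double bond between C2 and C6: C6 now bears the former H2 and O3, C2 bears its second hydrogen and the ring, and the methoxy group and the ring stand cis across that double bond.

On geometries from B3LYP-D3(BJ)/def2-SVP throughout: electronic energies in the gas phase, with barriers from the reactant at its lowest located minimum. This step's barrier is 22.3 kcal/mol at B3LYP-D3(BJ)/def2-SVP and 23.9 kcal/mol at ωB97M-V/def2-TZVP: it moves by +1.6 kcal/mol. Among the 117 steps of its class computed alike the median move is +0.8 kcal/mol; between -0.7 kcal/mol and +2.2 kcal/mol lie eight of ten: this step lies inside that span. Add the class's median to a barrier at B3LYP-D3(BJ)/def2-SVP: in eight of ten or more of these steps the sum lay within 1.5 kcal/mol of the barrier at ωB97M-V/def2-TZVP; on a next step of the class allow for as much. This step's own sum, 23.1 kcal/mol, misses its barrier at ωB97M-V/def2-TZVP by 0.8 kcal/mol: within the allowance; without the median added the miss is 1.6 kcal/mol; this step is itself among the 117 steps counted.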